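`COC(=O)[C:1]1=[C:7](c2cccc(F)c2)[N:9](C)[C:4](=[O:2])[C:8]1=[O:10]`

Look at the five-membered ring. C1 carries the methyl ester, C7 carries the fluorophenyl group and N9 carries a methyl group. C4 and C8 are the two ring carbonyl carbons side by side: C4, with O2 on it, is bonded to N9, and C8, with O10 on it, is bonded to C1. As a synthetic chemist, I want the whole change in front of me: `COC(=O)[C:1]1=[C:7](c2cccc(F)c2)[N:9](C)[C:4](=[O:2])[C:8]1=[O:10]>>COC(=O)[C:1](/[C:7](c1cccc(F)c1)=[N:9]/C)=[C:8]=[O:10].[C-:4]#[O+:2]`. As drawn, from left to right, this step is a loss of carbon monoxide from a pyrrole-2,3-dione to an imidoylketene.

Two bonds break, N9-C4 and C4-C8, and C4 leaves with O2 as carbon monoxide, with C4-O2 rising to a triple bond. In what stays behind, N9-C7 rises to a double bond, C8-C1 rises to a double bond and C1-C7 drops to a single bond. The five-membered ring of the reactant is gone on the product side. The ester, the fluorophenyl group and the methyl group stay on the atoms that held them.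

How high is the barrier to losing carbon monoxide, and how much does that number depend on the level of theory? What does the whole step cost between the separate molecules?

The saddle point and the minima on both sides were optimised at B3LYP-D3(BJ)/def2-SVP, and every other level here is a single point on those geometries. What follows is electronic energy at B3LYP-D3(BJ)/def2-SVP in the gas phase wherever nothing else is named, with each barrier counted from the reactant at its lowest located minimum. The step has to clear a barrier in electronic energy above the reactant at its lowest located minimum at B3LYP-D3(BJ)/def2-SVP in the gas phase that comes to 45.4 kcal/mol.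

The single points begin with a barrier in electronic energy above the reactant at its lowest located minimum at B3LYP/def2-SVP//B3LYP-D3(BJ)/def2-SVP in the gas phase that comes to 46.2 kcal/mol. A change of basis set brings a barrier in electronic energy above the reactant at its lowest located minimum at B3LYP-D3(BJ)/6-31G(d)//B3LYP-D3(BJ)/def2-SVP in the gas phase that comes to 42.9 kcal/mol. With a different functional and a different basis set, the step has a barrier in electronic energy above the reactant at its lowest located minimum at PBE0-D3(BJ)/def2-TZVP//B3LYP-D3(BJ)/def2-SVP in the gas phase that comes to 48.3 kcal/mol. The remaining functional comes with two basis sets, and the first of them yields a barrier in electronic energy above the reactant at its lowest located minimum at ωB97X-D/def2-SVP//B3LYP-D3(BJ)/def2-SVP in the gas phase that comes to 51.7 kcal/mol. The second one gives a barrier in electronic energy above the reactant at its lowest located minimum at ωB97X-D/6-311+G(d,p)//B3LYP-D3(BJ)/def2-SVP in the gas phase that comes to 46.3 kcal/mol.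

Now the other end of the path, the imidoylketene and carbon monoxide set against the reactant. The calculation has a reaction energy in electronic energy between the separate, relaxed molecules of the two sides at B3LYP-D3(BJ)/def2-SVP in the gas phase that comes to 39.6 kcal/mol. In the same order of levels come a reaction energy in electronic energy between the separate, relaxed molecules of the two sides at B3LYP/def2-SVP//B3LYP-D3(BJ)/def2-SVP in the gas phase that comes to 35.6 kcal/mol and a reaction energy in electronic energy between the separate, relaxed molecules of the two sides at B3LYP-D3(BJ)/6-31G(d)//B3LYP-D3(BJ)/def2-SVP in the gas phase that comes to 37.7 kcal/mol. Next stands a reaction energy in electronic energy between the separate, relaxed molecules of the two sides at PBE0-D3(BJ)/def2-TZVP//B3LYP-D3(BJ)/def2-SVP in the gas phase that comes to 40.2 kcal/mol. The last pair is a reaction energy in electronic energy between the separate, relaxed molecules of the two sides at ωB97X-D/def2-SVP//B3LYP-D3(BJ)/def2-SVP in the gas phase that comes to 41.4 kcal/mol and a reaction energy in electronic energy between the separate, relaxed molecules of the two sides at ωB97X-D/6-311+G(d,p)//B3LYP-D3(BJ)/def2-SVP in the gas phase that comes to 32.9 kcal/mol.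

How far does each barrier lie from the one on the optimised geometries' own level? Take the dispersion term on its own: at B3LYP-D3(BJ)/def2-SVP, in electronic energy, the D3(BJ) dispersion term moves the barrier, counted from the reactant at its lowest located minimum, by 0.8 kcal/mol, which counts as about the same. Then the change of basis set: in electronic energy in the gas phase, the change from B3LYP-D3(BJ)/def2-SVP to B3LYP-D3(BJ)/6-31G(d)//B3LYP-D3(BJ)/def2-SVP lowers the barrier, counted from the reactant at its lowest located minimum, by 2.5 kcal/mol. For the different functional and basis set, in electronic energy in the gas phase, the change from B3LYP-D3(BJ)/def2-SVP to PBE0-D3(BJ)/def2-TZVP//B3LYP-D3(BJ)/def2-SVP raises the barrier, counted from the reactant at its lowest located minimum, by 2.9 kcal/mol. For the first of the remaining pair, in electronic energy in the gas phase, the change from B3LYP-D3(BJ)/def2-SVP to ωB97X-D/def2-SVP//B3LYP-D3(BJ)/def2-SVP raises the barrier, counted from the reactant at its lowest located minimum, by 6.3 kcal/mol. For the second, in electronic energy in the gas phase, the change from B3LYP-D3(BJ)/def2-SVP to ωB97X-D/6-311+G(d,p)//B3LYP-D3(BJ)/def2-SVP moves the barrier, counted from the reactant at its lowest located minimum, by 0.9 kcal/mol, which counts as about the same.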